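In the ketene `O=[C:8]=[C:9](F)F`, two fluorine atoms sit on C9, and C9 is double-bonded to the carbonyl carbon C8, which also carries the oxygen. In the alkyne `CC[C:4]#[C:2]COC`, the triple bond joins C4 and C2. C4 carries an ethyl group; C2 carries a methylene group bearing a methoxy group, that is, a methoxymethyl group. The two ends of the triple bond therefore differ, and so do the two carbons of the ketene. The reaction as drawn is `O=[C:8]=[C:9](F)F.CC[C:4]#[C:2]COC>>CC[C:4]1=[C:2](COC)[C:8](=O)[C:9]1(F)F`. As drawn, from left to right, this step is a [2+2] cycloaddition of a ketene with an alkyne to a cyclobutenone.

Two bonds form, C9-C4 and C8-C2, so the drawing pairs the fluorine-bearing carbon with the ethyl-bearing carbon and the carbonyl carbon with the carbon bearing the methoxymethyl group. The drawn product `CC[C:4]1=[C:2](COC)[C:8](=O)[C:9]1(F)F` contains a four-membered ring. Its ring atoms are C4, C2, C8 and C9, and C9-C8 drops to a single bond. C2 and C4 are joined there by a double bond. The drawing says nothing on the path between these structures: that is what the calculation has to supply.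

For its numbers, unless something else is named, an energy here is an electronic energy at B3LYP-D3(BJ)/def2-SVP in the gas phase and a barrier is counted from the complex of the two partners. In the same way, by bond order is meant the Wiberg bond order in the IAO basis, by charge the IAO charge. Where on the path does the transition state lie? 16% of the stretch of the path in which the bonds change lies before the transition state. Take the pairs C8 with C2 and C9 with C4: 16% into the stretch of the path in which the bonds change, the electronic energy at B3LYP-D3(BJ)/def2-SVP in the gas phase stands at 4.7 kcal/mol above the complex of the two partners; C9-C4 is 2.80 Å long (bond order 0.07), C8-C2 is 1.97 Å long (0.34). For the height of this saddle point, the calculation finds a barrier that comes to 4.7 kcal/mol above the complex of the two partners, in electronic energy at B3LYP-D3(BJ)/def2-SVP in the gas phase. Beside it stands a barrier that comes to 6.7 kcal/mol above the complex of the two partners, in electronic energy at ωB97M-V/def2-TZVP//B3LYP-D3(BJ)/def2-SVP in the gas phase.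

Which of the two new bonds has come further at the transition state? C8-C2 is further along than C9-C4 at the transition state. And how far have the two forming bonds come, taken as a pair? The two forming bonds have made 19% of their change in bond order at the transition state, on average: by that measure (under 40% early, over 60% late) it is early; where it lies on the way, in per cent of the stretch, is another measure. Do C8-C2 and C9-C4 change together, or one after the other? Along the path C8-C2 changes before C9-C4. Bond by bond, C8-C2 has made half of its change by 22% of the stretch of the path in which the bonds change, and C9-C4 has made half of its change by 68% of that stretch. The path runs in two stages through a single transition state, with no minimum between them.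

Look again at C9-C4 and C8-C2: 75% into the stretch of the path in which the bonds change, the electronic energy at B3LYP-D3(BJ)/def2-SVP in the gas phase stands at 11.9 kcal/mol below the complex of the two partners; C9-C4 is 2.07 Å long (bond order 0.60), C8-C2 is 1.51 Å long (0.90). The point at 75% of that stretch is not the path's end: its energy stands 58.8 kcal/mol above the minimum at the product end of the path. The step has a -70.7 kcal/mol reaction energy between the minima at the two ends of the path, in electronic energy at B3LYP-D3(BJ)/def2-SVP in the gas phase.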